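What has to be known at the outset is which atoms carry the change, and the drawing says so: `C[N-:1][N+:3]#[C:9]C(F)(F)F.CCC/[CH:6]=[CH:7]/C>>CCC[C@@H:6]1[N:1](C)[N:3]=[C:9](C(F)(F)F)[C@H:7]1C`. At the saddle point the reacting atoms form a ring of five atoms: N1, N3, C9, C7 and C6.

The step drawn here, read from left to right, is a 1,3-dipolar cycloaddition of a nitrile imine to an alkene.

Check the drawing atom by atom. N1 carries a methyl group and a formal negative charge, and it is bonded to N3, which has a formal positive charge. N3 is bonded to C9, and C9 carries the trifluoromethyl group. On the alkene, C6 carries a propyl chain and C7 a methyl group. Two bonds form: C9-C7 and N1-C6. C7-C6 drops to a single bond. C9-N3 is drawn triple on the left and double on the right, and the right side has a five-membered ring with its formal charges gone.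

All of that is drawing, and a drawing holds no energy. A sceptic asks next where any energy comes from. The saddle point and the minima on both sides were optimised at B3LYP-D3(BJ)/def2-SVP, and every other level here is a single point on those geometries. How high is the barrier at the geometry's own level? What separates the two sides? What becomes of each figure at another level?

Unless something else is named, an energy here is an electronic energy at B3LYP-D3(BJ)/def2-SVP in the gas phase and a barrier is counted from the separated molecules. The calculation gives a barrier that comes to 2.0 kcal/mol in electronic energy above the separated molecules at B3LYP-D3(BJ)/def2-SVP in the gas phase. For the whole step there is a -71.4 kcal/mol reaction energy in electronic energy between the separate, relaxed molecules of the two sides at B3LYP-D3(BJ)/def2-SVP in the gas phase.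

Now the second level, PBE0-D3(BJ)/def2-TZVP. Here the step has a barrier that comes to 5.2 kcal/mol in electronic energy above the separated molecules at PBE0-D3(BJ)/def2-TZVP//B3LYP-D3(BJ)/def2-SVP in the gas phase. Beside it stands a -73.2 kcal/mol reaction energy in electronic energy between the separate, relaxed molecules of the two sides at PBE0-D3(BJ)/def2-TZVP//B3LYP-D3(BJ)/def2-SVP in the gas phase. How large is the shift in the barrier? Going from B3LYP-D3(BJ)/def2-SVP to PBE0-D3(BJ)/def2-TZVP//B3LYP-D3(BJ)/def2-SVP, in electronic energy in the gas phase, raises the barrier, counted from the separated molecules, by 3.2 kcal/mol.

Two levels remain, and they share a functional and differ in basis set. Take ωB97X-D/6-311+G(d,p) to begin with: it yields a barrier that comes to 6.2 kcal/mol in electronic energy above the separated molecules at ωB97X-D/6-311+G(d,p)//B3LYP-D3(BJ)/def2-SVP in the gas phase. Its figure for the whole step is a -76.2 kcal/mol reaction energy in electronic energy between the separate, relaxed molecules of the two sides at ωB97X-D/6-311+G(d,p)//B3LYP-D3(BJ)/def2-SVP in the gas phase. What is the shift this time? Going from B3LYP-D3(BJ)/def2-SVP to ωB97X-D/6-311+G(d,p)//B3LYP-D3(BJ)/def2-SVP, in electronic energy in the gas phase, raises the barrier, counted from the separated molecules, by 4.2 kcal/mol.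

That leaves ωB97X-D/def2-TZVP, and the same questions go to it. On the same geometries it brings a barrier that comes to 8.5 kcal/mol in electronic energy above the separated molecules at ωB97X-D/def2-TZVP//B3LYP-D3(BJ)/def2-SVP in the gas phase. For the two sides it brings a -72.7 kcal/mol reaction energy in electronic energy between the separate, relaxed molecules of the two sides at ωB97X-D/def2-TZVP//B3LYP-D3(BJ)/def2-SVP in the gas phase. And the shift? Going from B3LYP-D3(BJ)/def2-SVP to ωB97X-D/def2-TZVP//B3LYP-D3(BJ)/def2-SVP, in electronic energy in the gas phase, raises the barrier, counted from the separated molecules, by 6.5 kcal/mol.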